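The forecaster could see the structures, the bonds that change, the level and the medium; it could see no number of the calculation. The step before it was `[CH:6]#[N+:9][S-:5].C=CC(=O)OC[CH:1]=[CH2:7]>>C=CC(=O)OC[C@H:1]1[CH:6]=[N:9][S:5][CH2:7]1`.

The step drawn here, read from left to right, is a 1,3-dipolar cycloaddition of a nitrile sulfide to an alkene.

Partner A is `[CH:6]#[N+:9][S-:5]`, which bears S5, C6 and N9, and partner B is `[CH2:7]=[CH:1]COC(=O)C=C`, which bears C1 and C7. C6-C1 and S5-C7 are the two bonds that form, C6-N9 drops from a triple to a double bond, and C1-C7 drops to a single bond. The product is a five-membered ring. A methylene joins C1 to the ester oxygen. Partner B carries a second double bond next to the carbonyl, and the product still has it.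

What could be foreseen from these structures alone? The forecaster reasoned that sulfur is large and that a bond to it is long. A developing S5-C7 should therefore stand longer than a developing C6-C1 at the transition state. The forecaster expected a strongly exothermic step, since a weak nitrile sulfide and a pi bond would be traded for two sigma bonds and a stable ring. The forecaster reasoned that the transition state should be early and that the barrier should be low. It judged that the unactivated alkene and the ester-bearing methylene at C1 would keep that barrier from being negligible.

How long are the two new bonds at the saddle point? For the carbon-carbon bond, the optimised structure has C6-C1 measuring 2.26 Å at the transition state. The forecast of 2.20 Å for C6-C1 was 0.06 Å too short, which counts as a hit. For the bond to sulfur, the same structure has S5-C7 measuring 2.75 Å. The forecast of 2.55 Å for S5-C7 was 0.20 Å too short. The closed ring has C6-C1 measuring 1.52 Å at the product end of the path and S5-C7 measuring 1.85 Å.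

Next comes the position of the saddle point on the path. Charges are IAO charges and bond orders are Wiberg bond orders in the IAO basis, at B3LYP-D3(BJ)/def2-SVP. The calculation finds C6-C1 with a bond order of 0.28 at the transition state and S5-C7 with a bond order of 0.27. The two bonds that were there from the start stand at C6-N9 with a bond order of 2.24 and C1-C7 with a bond order of 1.66. C6-C1 has made 28% of its change in bond order, and S5-C7 has made 27% of its change in bond order. The two forming bonds have made 28% of their change in bond order on average. The blind forecast that the transition state would be early holds: the saddle point is early.

What shape does the whole path have? The path has a single stage, and at the transition state, C6-C1 and S5-C7 are about equally far along.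

Does charge pass between the molecules on the way? The transition state has a net charge of 0.01 e on partner A at the transition state and a net charge of -0.01 e on partner B at the transition state. At the sulfur end of the dipole, the path runs from S5 with a charge of -0.12 e at the reactant end of the path to S5 with a charge of 0.02 e at the transition state.

What remains is the energy. Energies are given in electronic energy at ωB97M-V/def2-TZVP//B3LYP-D3(BJ)/def2-SVP in the gas phase, unless something else is named, and a barrier is counted from the separated molecules. Overall, the step has a reaction energy in electronic energy between the separate, relaxed molecules of the two sides at ωB97M-V/def2-TZVP//B3LYP-D3(BJ)/def2-SVP in the gas phase that comes to -54.6 kcal/mol.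

What does it cost to bring the two molecules into the geometry of the saddle point? The electronic distortion energy of partner B at B3LYP-D3(BJ)/def2-SVP in the gas phase, 5.7 kcal/mol, is smaller than that of partner A, 13.6 kcal/mol. The 13.6 kcal/mol of electronic energy to distort partner A, the 5.7 kcal/mol of electronic energy to distort partner B and the electronic interaction energy of -16.8 kcal/mol between them add up to the barrier of 2.5 kcal/mol in electronic energy above the separated molecules at B3LYP-D3(BJ)/def2-SVP in the gas phase.

How high is the barrier, then? Last comes a barrier of 7.5 kcal/mol in electronic energy above the separated molecules at ωB97M-V/def2-TZVP//B3LYP-D3(BJ)/def2-SVP in the gas phase. The blind forecast of 12.0 kcal/mol for the barrier in electronic energy above the separated molecules at ωB97M-V/def2-TZVP//B3LYP-D3(BJ)/def2-SVP in the gas phase was 4.5 kcal/mol too high.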